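On seeing `C[NH:7][CH2:1][O:2][N:8]=[O:3]`, the forecaster thought of a cyclic elimination. It pictured the lone pair on N7 pushing toward C1 and expelling the nitrite fragment through O2. The forecaster reasoned that H7 would become acidic as iminium character built up at N7, and that N8 would take it up once negative charge had gathered on the nitroso fragment. The forecaster held that the two events would be coupled. The heavy-atom cleavage was expected to go some way before the hydrogen transfer became favourable. The forecaster therefore expected a central transition state, and it thought that H7 would be partly transferred but still closer to N7 than to N8. For the barrier, the forecaster argued that the ring of five atoms and the delivery of the hydrogen to nitrogen instead of oxygen should both add to the cost.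

The drawn structures fix the bookkeeping. In the labelled reaction `C[NH:7][CH2:1][O:2][N:8]=[O:3]>>C[N:7]=[CH2:1].[NH+:8](=[O:3])[O-:2]`, C1-O2 breaks, N7-H7 breaks and N8-H7 forms. The fragments are the imine `[CH2:1]=[N:7]C` and the nitrogen-protonated species `[O:3]=[NH+:8][O-:2]`. The reacting atoms N7, C1, O2, N8 and H7 make up a ring of five atoms at the saddle point.

The geometry comes next. The calculation starts from C1-O2 measuring 1.46 Å at the reactant end of the path and N7-H7 measuring 1.02 Å. At the saddle point it gives lengths of 1.65 Å for N8-H7 and 1.10 Å for N7-H7 and 2.38 Å for C1-O2 at the transition state. On the product side the calculation has N8-H7 measuring 1.07 Å at the product end of the path. The saddle point carries a single imaginary frequency of 278i cm-1, and of the stretching of the three forming and breaking bonds in the imaginary mode, N8-H7 makes up 68%.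

How far each bond has gone is a question of bond orders, and here bond orders are Wiberg bond orders in the IAO basis and charges are IAO charges, at B3LYP-D3(BJ)/def2-SVP. By this count, C1-O2 stands at 76% of its change in bond order at the transition state. For the two bonds to hydrogen the calculation finds that N7-H7 stands at 33% of its change in bond order and that N8-H7 stands at 29% of its change in bond order. The bond from carbon to the amine nitrogen appears as C1-N7 with a bond order of 1.65. The leaving oxygen carries -0.30 e on O2 at the reactant end of the path and -0.42 e on O2 at the transition state. As for the sequence of heavy-atom and hydrogen events, along the path C1-O2 changes before N7-H7, and along the path C1-O2 changes before N8-H7. According to the calculation, the path has a single stage.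

For the energies a convention is needed: energies are given in electronic energy at ωB97M-V/def2-TZVP//B3LYP-D3(BJ)/def2-SVP in the gas phase, unless something else is named, and a barrier is counted from the minimum at the reactant end of the path. The calculation gives a 34.1 kcal/mol barrier in electronic energy above the minimum at the reactant end of the path at ωB97M-V/def2-TZVP//B3LYP-D3(BJ)/def2-SVP in the gas phase. Across the step it gives a reaction energy of 15.4 kcal/mol in electronic energy between the minima at the two ends of the path at ωB97M-V/def2-TZVP//B3LYP-D3(BJ)/def2-SVP in the gas phase.

The verdicts can now be taken item by item. On the place of the saddle point along the path, where on average the three forming and breaking bonds stand at 46% of their change in bond order at the transition state, the blind forecast that the transition state would be central holds: the transition state is central. On the bond that H7 leaves, the blind forecast of 1.22 Å for N7-H7 at the transition state came out 0.12 Å too long, which counts as a hit. On the bond that H7 makes, the forecast of 1.40 Å for N8-H7 came out 0.25 Å too short. On the height of the climb, the blind forecast of 28.0 kcal/mol for the barrier in electronic energy above the minimum at the reactant end of the path at ωB97M-V/def2-TZVP//B3LYP-D3(BJ)/def2-SVP in the gas phase came out 6.1 kcal/mol too low.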